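What does this step do to its atoms, and what margin do I keep on the barrier of a further step of its class?

Start with the drawing, which puts a vinyl group, a methyl group and an acetyl group on one nitrogen: `C=[CH:5][N:6](C)[C:7](C)=[O:3]>>C=[CH:5][O:3]/[C:7](C)=[N:6]/C`. A class here gathers steps in which the same bonds change; in this step a carbon-oxygen bond forms, a carbon-nitrogen bond breaks, a carbon-nitrogen single bond becomes a double bond and a carbon-oxygen double bond becomes a single bond; its fellow members are steps that start from one molecule, from two public data sets, recomputed here. The class takes in which changing bonds share an atom and leaves out all else in a structure; in size the members go up to 10 non-hydrogen atoms.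

The reactant is a tertiary amide, and neither structure carries a formal charge. N6 holds three carbons: C5, C7 and the carbon of its methyl group. C5 is the inner carbon of the vinyl group; it bears one hydrogen and a double bond to a terminal methylene. C7 is the carbonyl carbon; it bears a methyl group and a double bond to O3, and O3 has no other partner. The reacting atoms lie in a chain: O3 is joined to C7, C7 to N6 and N6 to C5. The two ends of that chain, O3 and C5, are the atoms of the new bond. C5-O3 forms and N6-C5 breaks. N6-C7 rises to a double bond and C7-O3 drops to a single bond. At the saddle point, C5, N6, C7 and O3 form a ring of four atoms. In the product, an imidate, O3 bears the vinyl group beside C7, and N6 bears its methyl group and a double bond to C7.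

In this class one molecule passes through the saddle point; its barriers here are measured from the minimum at the reactant end of the path, at B3LYP-D3(BJ)/def2-SVP, on that level's own geometries and harmonic frequencies, the gas ideal at 1 atm, 298.15 K. A free energy of activation holds more than the electronic barrier: the changes in zero-point energy and thermal enthalpy, and the entropy change times minus the temperature. In free energy the barrier of this step reads 58.9 kcal/mol, in electronic energy 61.6 kcal/mol: they differ by the correction, -2.7 kcal/mol. By itself the entropy term is -0.2 kcal/mol: on one molecule's way to the saddle point, translation and nearly all rotation stay as they were. The class is counted over 111 steps: their median correction is -2.3 kcal/mol, and four in five of them fall between -3.1 kcal/mol and -1.1 kcal/mol; the step told here lies inside that range. For a further step of the class: its electronic barrier less 2.3 kcal/mol, margin 1.2 kcal/mol: enough in at least four of five counted steps. Here: 59.3 kcal/mol with the median correction, 58.9 kcal/mol by the calculation: 0.4 kcal/mol apart, inside the margin.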